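`Cl[C:4]([CH:6]=[CH2:1])=[CH2:2].O=C1C=C(F)C(=O)[CH:5]=[CH:7]1`

Look at the ring of six atoms in which everything happens: C1, C6, C4 and C2 from the diene `Cl[C:4]([CH:6]=[CH2:1])=[CH2:2]`, C5 and C7 from its partner `O=C1C=C(F)C(=O)[CH:5]=[CH:7]1`. Read the changes off the drawn structures. C1-C5 forms and C2-C7 forms, and with these two new bonds the ring closes. C6-C4 rises to a double bond. C1-C6 drops to a single bond, C4-C2 drops to a single bond, and C5-C7 drops to a single bond. The chlorine stays on C4, the fluorine stays on the other alkene of the quinone ring, outside the reacting atoms, and the saddle point has the endo shape. The product is `O=C1C(F)=CC(=O)[C@@H]2CC(Cl)=CC[C@H]12`.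

Now you ask: how high is the barrier? Stop there for a moment. Which barrier do you mean? One saddle point can carry several numbers, and each needs its convention said aloud. Here it is: barriers are counted from the separated molecules; unless something else is named they are given in electronic energy, in the gas phase, at ωB97M-V/def2-TZVP//B3LYP-D3(BJ)/def2-SVP.

With that settled, the bare starting figure for this saddle point is a barrier in electronic energy above the separated molecules at ωB97M-V/def2-TZVP//B3LYP-D3(BJ)/def2-SVP in the gas phase that comes to 13.4 kcal/mol.

What does the vibrating molecule add? According to the computed frequencies, going from electronic energy to electronic energy with zero-point energy at B3LYP-D3(BJ)/def2-SVP in the gas phase raises the barrier, counted from the separated molecules, by 1.6 kcal/mol. You then have a barrier in electronic energy with zero-point energy above the separated molecules at ωB97M-V/def2-TZVP//B3LYP-D3(BJ)/def2-SVP in the gas phase that comes to 15.0 kcal/mol.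

Now a word on a term. The enthalpy of activation is the difference in heat content between the transition state and the starting molecules, thermal energy at the chosen temperature included. The calculation gives a barrier in enthalpy above the separated molecules at ωB97M-V/def2-TZVP//B3LYP-D3(BJ)/def2-SVP in the gas phase that comes to 14.3 kcal/mol. For this step, going from electronic energy to enthalpy at B3LYP-D3(BJ)/def2-SVP in the gas phase moves the barrier, counted from the separated molecules, by 0.9 kcal/mol, which counts as about the same.

And the free energy? Here the step between kinds deserves your attention: going from electronic energy to free energy (harmonic, 1 atm) at B3LYP-D3(BJ)/def2-SVP in the gas phase raises the barrier, counted from the separated molecules, by 15.2 kcal/mol. Quoted this way, the same saddle point shows a barrier in free energy (harmonic, 1 atm) above the separated molecules at ωB97M-V/def2-TZVP//B3LYP-D3(BJ)/def2-SVP in the gas phase that comes to 28.6 kcal/mol.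

Which standard state did you choose? Change it and the same harmonic treatment yields a barrier in free energy (harmonic, 1 M) above the separated molecules at ωB97M-V/def2-TZVP//B3LYP-D3(BJ)/def2-SVP in the gas phase that comes to 26.7 kcal/mol.

One choice remains, the handling of the low modes. With that treatment, at the second standard state, you find a barrier in free energy (low modes after Grimme, 1 M) above the separated molecules at ωB97M-V/def2-TZVP//B3LYP-D3(BJ)/def2-SVP in the gas phase that comes to 27.4 kcal/mol. Back at the first standard state, the computed value is a barrier in free energy (low modes after Grimme, 1 atm) above the separated molecules at ωB97M-V/def2-TZVP//B3LYP-D3(BJ)/def2-SVP in the gas phase that comes to 29.3 kcal/mol.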